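What sits on the reacting atoms, before anything is computed? In the diazo compound `CN(C)C(=O)[CH:9]=[N+:1]=[N-:5]`, C9 carries one hydrogen and the dimethylamide group. C9 is bonded to N1, and N1 to the terminal N5. In cyclopropene, `C1[CH:4]=[CH:6]1`, C4 and C6 share the double bond, each carries one hydrogen, and both are bonded to the methylene carbon that completes the three-membered ring.

What must change? Two bonds form, C9-C4 and N5-C6. C4-C6 drops to a single bond, and so does C9-N1. The drawn product has a five-membered ring of C9, N1, N5, C6 and C4, fused to the three-membered ring.

Both paths make these same bonds. What, then, tells them apart? Only the arrangement in space: path 1 ends in `CN(C)C(=O)[C@@H]1N=N[C@@H]2C[C@@H]21` and path 2 in `CN(C)C(=O)[C@@H]1N=N[C@H]2C[C@H]21`, two stereoisomers of one skeleton.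

Can the structures alone choose between them? The forecaster reasoned that path 1 would put the dimethylamide group on the same side of the forming ring as the methylene carbon. That group would have to pass over the methylene as C9-C4 forms, and the methylene hydrogens would press against the carbonyl unit. On path 2 the group should swing away into open space and leave only the hydrogen of C9 over the methylene. The forecaster expected that path 2 would have the lower barrier.

Unless something else is named, an energy here is an electronic energy at ωB97M-V/def2-TZVP on geometries from B3LYP-D3(BJ)/def2-SVP in the gas phase, and a barrier is counted from the separated molecules. Now the two barriers: the blind forecast that path 2 would have the lower barrier does not hold: the barrier in electronic energy above the separated molecules at ωB97M-V/def2-TZVP//B3LYP-D3(BJ)/def2-SVP in the gas phase on path 1, 12.0 kcal/mol, and that on path 2, 11.9 kcal/mol, are about the same.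

Two numbers alone say nothing about how each path gets there, and the saddle points have to be inspected. Bond orders are Wiberg bond orders in the IAO basis, at B3LYP-D3(BJ)/def2-SVP. In each of them the reacting atoms form a ring of five atoms, and in both the amide carbonyl group is s-cis to the C9-N1 double bond. Are the two new bonds built evenly on path 1? Path 1 shows lengths of 2.31 Å for C9-C4 and 2.31 Å for N5-C6 at the transition state of path 1, and at the transition state of path 1, C9-C4 and N5-C6 are about equally far along. Does path 2 divide the work the same way? Its saddle point has lengths of 2.27 Å for C9-C4 and 2.33 Å for N5-C6 at the transition state of path 2, and C9-C4 and N5-C6 are about equally far along at the transition state of path 2. And how far along the way do these structures stand? The transition state is early in both paths.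

How wide, then, is the gap between the barriers? The barrier in electronic energy above the separated molecules at ωB97M-V/def2-TZVP//B3LYP-D3(BJ)/def2-SVP in the gas phase of path 2 and that of path 1 lie 0.1 kcal/mol apart, which counts as about the same. Path 2 and path 1 lie too close to name a winner.

Is there any difference between the two saddle points to point to? The two paths are about the same in the N5-C6 distance, the mean share of their change in bond order that the two forming bonds have made and the synchronicity, all at the transition state. The forming bond to inspect next is C9-C4: C9-C4 at the transition state of path 2, 2.27 Å, is shorter than that bond at the transition state of path 1, 2.31 Å.

What about the far end of each path, the two products? The reaction energy in electronic energy between the separate, relaxed molecules of the two sides at ωB97M-V/def2-TZVP//B3LYP-D3(BJ)/def2-SVP in the gas phase on path 2, -60.8 kcal/mol, is lower than that on path 1, -59.4 kcal/mol.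

One question is left for a sceptic: do the two barriers stay together with the method that supplied the geometries? The barrier in electronic energy above the separated molecules at B3LYP-D3(BJ)/def2-SVP in the gas phase on path 1, 7.6 kcal/mol, and that on path 2, 8.1 kcal/mol, are about the same.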